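Note to self on this radical step, the reaction as drawn: `c1c(C(Oc2c(C(=O)/C=C/c3ccc(O)c(c3)O)ccc(OC[CH:6]=[CH2:4])[c:3]2)=O)cccc1>>[c:3]12c(ccc(C(=O)/C=C/c3ccc(O)c(O)c3)c2OC(c2ccccc2)=O)OC[CH:6][CH2:4]1`. C3 is the radical carbon of the aryl ring and bears no hydrogen. It has two ring neighbours: one holds the oxygen of the benzoate ester, the other holds the allyl ether oxygen. Past the benzoate carbon, the next ring carbon carries the ketone, whose alkene chain runs on to a dihydroxyphenyl ring. C4 is the terminal methylene carbon of the allyl group. C6 is its inner alkene carbon, bonded to the methylene that holds the ether oxygen. One bond forms, C4-C3. C4-C6 becomes single. As drawn, no bond breaks, and in the product the radical carbon is C6, inside the new ring. As drawn, the step is an attack of an aryl radical on an allyl group that makes a six-membered ring.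

What separates C3 from C4 at the saddle, and how long is C4-C6 there? The computed structure has C4-C3 measuring 2.35 Å in the transition structure and C4-C6 at 1.34 Å in the transition structure. What about C4-C6 on either side of that structure? The computation returns C4-C6 at 1.32 Å at the reactant end of the path and C4-C6 at 1.48 Å in the path's last minimum. The new bond shows C4-C3 measuring 1.51 Å at the path's end.

Now the energies: what is the barrier, and where does the step come out? Here, barriers start from the starting minimum, as gas-phase electronic energy. A neural network potential named OrbMol v2 produced the geometries and energies. The calculation finds a 4.1 kcal/mol barrier. The step as a whole carries a reaction energy that comes to -41.2 kcal/mol from start to end of the path. The path was followed from one initial conformer. The potential was built to copy ωB97M-V with def2-TZVPD.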